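The bonds at stake can be read from the reaction as drawn, `c1cc([C:4](c2ccoc2)=[O+:1][O-:5])co1.[NH3:7]>>c1cc([C:4](c2ccoc2)([O:1][OH:5])[NH2:7])co1`. C4-N7 forms between the carbon that carries both furan rings and the nitrogen of ammonia. O5-H7 forms at the end of the oxygen chain, and N7-H7 breaks. C4-O1 drops to a single bond. In the reactant, O1 has the formal positive charge and O5 the formal negative charge. In the product, C4 carries the two rings, the amino group and the chain through O1 to O5, capped by H7. As drawn, from left to right, this step is an addition of an N-H bond across a carbonyl oxide.

What, then, is the barrier of this step? One saddle point can be quoted as several numbers, all correct, and each number has to name its kind of energy and the point where its count begins. Where does the saddle point stand in each kind of energy, and how far apart do the starting points lie?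

The level is ωB97M-V/def2-TZVP//B3LYP-D3(BJ)/def2-SVP in the gas phase, the energies are given in electronic energy and a barrier is counted from the separated molecules, unless something else is named. On that convention the step has a 2.6 kcal/mol barrier at ωB97M-V/def2-TZVP//B3LYP-D3(BJ)/def2-SVP in the gas phase, in electronic energy, above the separated molecules. Zero-point energy is the first term to enter, and with it the step shows a 4.5 kcal/mol barrier at ωB97M-V/def2-TZVP//B3LYP-D3(BJ)/def2-SVP in the gas phase, in electronic energy with zero-point energy, above the separated molecules.

The enthalpy of activation is the difference in enthalpy between the saddle point and the reactants, the heat taken up in reaching the saddle point at constant pressure. For this quantity the calculation gives a 3.1 kcal/mol barrier at ωB97M-V/def2-TZVP//B3LYP-D3(BJ)/def2-SVP in the gas phase, in enthalpy, above the separated molecules. At B3LYP-D3(BJ)/def2-SVP in the gas phase, enthalpy in place of electronic energy moves the barrier, counted from the separated molecules, by 0.5 kcal/mol: the two values count as about the same.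

Free energy comes next, and the step carries a 14.7 kcal/mol barrier at ωB97M-V/def2-TZVP//B3LYP-D3(BJ)/def2-SVP in the gas phase, in free energy (harmonic, 1 atm), above the separated molecules. At B3LYP-D3(BJ)/def2-SVP in the gas phase, free energy (harmonic, 1 atm) in place of electronic energy raises the barrier, counted from the separated molecules, by 12.1 kcal/mol. The treatment of low modes brings a 14.9 kcal/mol barrier at ωB97M-V/def2-TZVP//B3LYP-D3(BJ)/def2-SVP in the gas phase, in free energy (low modes after Grimme, 1 atm), above the separated molecules. The standard state is the last term to change, and the step then carries a 13.0 kcal/mol barrier at ωB97M-V/def2-TZVP//B3LYP-D3(BJ)/def2-SVP in the gas phase, in free energy (low modes after Grimme, 1 M), above the separated molecules. The harmonic treatment in that standard state has a 12.8 kcal/mol barrier at ωB97M-V/def2-TZVP//B3LYP-D3(BJ)/def2-SVP in the gas phase, in free energy (harmonic, 1 M), above the separated molecules.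

From what other point can the count begin? This second zero gives the step a 9.5 kcal/mol barrier at ωB97M-V/def2-TZVP//B3LYP-D3(BJ)/def2-SVP in the gas phase, in electronic energy, above the complex of the two partners. The free-energy count with the treatment of low modes comes to an 11.4 kcal/mol barrier at ωB97M-V/def2-TZVP//B3LYP-D3(BJ)/def2-SVP in the gas phase, in free energy (low modes after Grimme, 1 M), above the complex of the two partners. Counted from the complex of the two partners the barrier in electronic energy at B3LYP-D3(BJ)/def2-SVP in the gas phase is 7.9 kcal/mol higher than counted from the separated molecules. The depth of the complex is no sharp number here: in a double-zeta basis close partners borrow each other's basis functions, and that lowers both the complex and the transition state by a few kcal/mol against the separated molecules.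

Where does the step lead? The step has a reaction energy of -27.5 kcal/mol at ωB97M-V/def2-TZVP//B3LYP-D3(BJ)/def2-SVP in the gas phase, in electronic energy, between the minima at the two ends of the path. The path shows a reaction energy of -23.2 kcal/mol at B3LYP-D3(BJ)/def2-SVP in the gas phase, in electronic energy, between the minima at the two ends of the path.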